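In the step `C[C:4](=O)[C:7](=O)/[CH:9]=[CH:1]\C>>C[C:4](=O)[CH:1](C)[CH:9]=[C:7]=O`, the groups at the reacting atoms can be read off the drawing: C4 and C7 are neighbouring ketone carbons, with a methyl group on C4; C9, the alkene carbon attached to C7, carries a hydrogen; and C1, its alkene partner, carries a hydrogen and a methyl group. A carbon-carbon bond forms, a carbon-carbon bond breaks, a carbon-carbon single bond becomes a double bond and a carbon-carbon double bond becomes a single bond: this step and the other members of its class, steps that start from one molecule, taken from two public data sets and computed anew, share this pattern of bonds. Of a structure only the changing bonds, and which of them have an atom in common, decide on membership; 10 non-hydrogen atoms is the largest member's size. The reactant is an open-chain diketone with its two carbonyl groups side by side, and its alkene is drawn cis, with the methyl group on C1 and the carbonyl carbon C7 on the same side of the double bond. C4 is the carbon that changes partner: the C7-C4 bond breaks and the C4-C1 bond forms. In the same step, the C9-C1 bond drops to a single bond and the C7-C9 bond rises to a double bond. At the saddle point, the reacting atoms C4, C7, C9 and C1 form a ring of four atoms. The product is a ketene: C7 now bears double bonds to oxygen and to C9, and C1, with the new acetyl group on it, bears four different groups. B3LYP-D3(BJ)/def2-SVP, gas phase, for energies, geometries and harmonic frequencies alike; in this class one molecule passes through the saddle point, and both barriers count from the minimum at the reactant end of the path. A barrier with zero-point energy is the electronic barrier plus the change in the energy that vibrations retain at absolute zero. This step's barrier is 71.6 kcal/mol in electronic energy and 69.9 kcal/mol with zero-point energy: a correction of -1.7 kcal/mol. 812 steps of the class are counted: their median correction is -2.6 kcal/mol, and four of five run from -3.5 kcal/mol to -1.4 kcal/mol; this step's correction lies inside that range. On a further step of the class take 2.6 kcal/mol off the electronic barrier and keep a margin of 1.2 kcal/mol: that held in at least four of five counted steps. 71.6 kcal/mol less 2.6 kcal/mol leaves 69.0 kcal/mol; computed: 69.9 kcal/mol; the gap, 0.9 kcal/mol, lies inside the margin.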